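`C[N+:9](C)([O-:3])[CH2:2]/[CH:5]=[CH:4]/c1cccc(F)c1>>C[N:9](C)[O:3][C@@H:4](c1cccc(F)c1)[CH:5]=[CH2:2]`

`C[N+:9](C)([O-:3])[CH2:2]/[CH:5]=[CH:4]/c1ccccn1>>C[N:9](C)[O:3][C@H:4](c1ccccn1)[CH:5]=[CH2:2]`

One class holds both reactions shown: taken from left to right as drawn, either one is a [2,3]-Meisenheimer rearrangement of an allylic amine oxide.

The 3-fluorophenyl member and the 2-pyridyl member share one reacting skeleton: an amine oxide nitrogen, N9, bearing two methyl groups, and a three-carbon allylic chain of C2, C5 and C4. On the left-hand side of each reaction, N9 carries a formal positive charge and O3 a formal negative charge; N9 is bonded to O3 and to the methylene carbon C2, and C4 is the alkene carbon that bears the ring. The right-hand side of each is an uncharged molecule with a terminal alkene at C2, in which O3 links N9 to C4, a stereocentre as drawn. Between the two sides, C4-O3 forms and C2-N9 breaks; C5-C2 rises to a double bond and C4-C5 drops to a single bond. The one group changed between the members is the ring on C4: a 3-fluorophenyl group in one, a 2-pyridyl group in the other. On both sides of the reaction it stands directly on C4, an atom whose bonds change. The fluorine stands on the ring carbon next but one to the point of attachment, and the ring nitrogen stands directly next to that point.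

The reaction energies compared are electronic ones, for the gas phase; right-hand side less left-hand side, taken between the reactant and the product, each at its lowest located minimum: that is either member's reaction energy; reactants and products keep the structures optimised at B3LYP-D3(BJ)/def2-SVP, at whichever level their energy is computed; a difference of 1.0 kcal/mol or less is too close to call; above that, the lower reaction energy is the more negative or less positive one. For the reaction energy at B3LYP/def2-SVP the calculation returns -13.8 kcal/mol for the 3-fluorophenyl member and -12.7 kcal/mol for the 2-pyridyl member; the two differ by 1.1 kcal/mol, with the 3-fluorophenyl member the lower. The reaction energies at B3LYP-D3(BJ)/def2-SVP are -12.6 kcal/mol (the 3-fluorophenyl member) and -12.0 kcal/mol (the 2-pyridyl member): too close to call, the difference being 0.6 kcal/mol. On paper, the 2-pyridyl member's reaction forwards and the 3-fluorophenyl member's backwards add up to an exchange, whose energy is the 2-pyridyl member's reaction energy less the 3-fluorophenyl member's. As the level changes, the 3-fluorophenyl member's reaction energy shifts by +1.2 kcal/mol, the 2-pyridyl member's by +0.7 kcal/mol: the difference goes from +1.1 kcal/mol to +0.6 kcal/mol, a change of 0.5 kcal/mol. Within the class (128 counted pairs from 81 reactions), one reaction energy shifts by 2.2 kcal/mol and a pair's difference by 0.6 kcal/mol (median sizes); in eight pairs out of ten the difference changes by 1.2 kcal/mol at most; a lower member can be named at B3LYP/def2-SVP in 86 pairs: at B3LYP-D3(BJ)/def2-SVP the same member is lower in 72, the other in none, and the call is too close in 14; the pairs counted for the class include this pair. On a further pair from this class, carry the difference at B3LYP/def2-SVP over unchanged; eight times out of ten the difference at B3LYP-D3(BJ)/def2-SVP lies within 1.2 kcal/mol of that; the ranking is kept in 72 of 86 ranked pairs; single reaction energies are shifted at least twice as much, 2.2 kcal/mol against 0.6 kcal/mol in the median; what is measured is the change of level, not the error of either level. Carried over unchanged, this pair's difference would be off by 0.5 kcal/mol, within the 1.2 kcal/mol allowed; at B3LYP/def2-SVP the lower reaction energy belongs to the 3-fluorophenyl member; at B3LYP-D3(BJ)/def2-SVP the call is too close.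

How often such an estimate holds was counted on some computed cases of the class; for further cases it may hold less often.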